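Take this reaction and read off the groups at its reacting atoms: `COC(OC)[CH2:1][C:4][N:3](C)C>>COC(OC)/[CH:1]=[CH:4]/[N:3](C)C`. The step drawn here, read from left to right, is a 1,2-shift of hydrogen in a singlet carbene. What do you see on the left? The molecule is a carbene: C4 has two neighbours, the dimethylamino nitrogen N3 and the methylene carbon C1, and it carries no hydrogen. And what is on C1? It holds H1, another hydrogen and a dimethoxymethyl group, whose carbon bears two methoxy groups and one hydrogen of its own. What do you find on the right? The product is an open chain with a carbon-carbon double bond between C1 and C4. One end of that double bond carries the dimethoxymethyl group, the other the dimethylamino group, and the drawing places these two groups trans to each other. C1 now has one hydrogen, and C4 has the former H1 as its one hydrogen. Which bond is new on the product side? H1-C4 forms. Which bond is gone? H1-C1 breaks, so H1 passes from C1 to C4. What happens between the two carbons themselves? C1-C4 rises to a double bond. One set of geometries, optimised at B3LYP-D3(BJ)/def2-SVP, serves both levels; electronic energies in the gas phase are used throughout; by reaction energy is meant the difference between the reactant and the product, each at its lowest located minimum. The reaction energy of this step is -34.0 kcal/mol at B3LYP-D3(BJ)/def2-SVP, -30.5 kcal/mol at ωB97M-V/def2-TZVP; the shift is +3.5 kcal/mol. Among the 117 steps counted for this class, the median shift is +3.7 kcal/mol and eight of ten fall between +2.6 kcal/mol and +5.4 kcal/mol; among those counted, this step lies inside that span. For a further step of this class, the class's rule gives its reaction energy at ωB97M-V/def2-TZVP as the one at B3LYP-D3(BJ)/def2-SVP plus 3.7 kcal/mol, allowing 1.7 kcal/mol, that span's farthest reach from its median; the margin tells how well the one level can stand in for the other in this class, not how accurate either is. For this step the rule yields -34.0 kcal/mol plus 3.7 kcal/mol, that is -30.3 kcal/mol, where ωB97M-V/def2-TZVP gives -30.5 kcal/mol; 0.2 kcal/mol apart, inside the margin.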